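Let us start with what the forecaster has in front of it, and what it lacks. It has the drawn structures, the list of bonds that change, the method and the medium. It has no energy, no length and no bond order from any calculation. On the board we write the reactant, `COB(OC)[C@H:4]1[O:6][O:1][O:7][CH2:9]1`, a five-membered ring made of two carbons and three oxygens in a row. C4 carries the dimethoxyboryl group, and C9 is the methylene corner. The whole step is `COB(OC)[C@H:4]1[O:6][O:1][O:7][CH2:9]1>>[O:7]=[CH2:9].COB(OC)/[CH:4]=[O+:6]\[O-:1]`. Reading the drawing, C4-C9 breaks and O1-O7 breaks, and the ring falls into two fragments. One is `[CH2:9]=[O:7]`, built from O7 and C9. The other is `COB(/[CH:4]=[O+:6]\[O-:1])OC`, in which C4 keeps the boron group and is drawn with a double bond to O6, with O1 as the negatively charged terminal oxygen.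

Now the reasoning from the structures alone. The forecaster reasoned that the oxygen-oxygen bond should be the weak link of the ring, and that it would therefore be stretched further at the saddle point than the carbon-carbon bond. It thought that the carbon-carbon bond could let go only once the new pi bonds at both ends were ready to take over. The forecaster argued that the boron group should stabilise the emerging dipole on its carbon, and that this should bring the barrier down somewhat. In the forecaster's view the cost would be mainly that of stretching the oxygen-oxygen bond, partly repaid by the nascent pi bonds. The forecaster judged that the saddle point should lie about midway along the path, since it pictured cleavage as under way while the product pi bonds would still be unfinished.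

We turn to the geometry, one bond at a time. We begin with the carbon-carbon bond of the ring, where the optimised structures have C4-C9 at 1.55 Å at the reactant end of the path and C4-C9 at 1.87 Å at the transition state. On this distance, the forecast of 1.95 Å for C4-C9 was 0.08 Å too long, which counts as a hit. Next we look across the ring at the two oxygens that part company. The calculation finds O1-O7 at 1.41 Å at the reactant end of the path, and then O1-O7 at 2.06 Å at the transition state. The forecast of 2.15 Å for O1-O7 was 0.09 Å too long, which counts as a hit.

Lengths tell us where the atoms are; how much bonding is left is a separate question, and for that we need a convention: by bond order is meant the Wiberg bond order in the IAO basis, by charge the IAO charge, at B3LYP-D3(BJ)/def2-SVP. For the two bonds that break, the bond order of O1-O7 at the transition state, 0.36, is smaller than that of C4-C9, 0.55. Measured against where each bond is going, C4-C9 has covered 42% of the way to its product bond order at the transition state, and O1-O7 has covered 64% of the way to its product bond order. The two bonds that take up double-bond character in the fragments show a C4-O6 bond order of 1.16 and an O7-C9 bond order of 1.44. For the breaking pair as a whole, the two breaking bonds have made 53% of their change in bond order on average. Concerning the place of the saddle point on the path, the blind forecast that the transition state would be central holds: the transition state is central.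

That leaves the energy, and here too we fix the convention before we write anything down: energies are given in electronic energy at ωB97M-V/def2-TZVP//B3LYP-D3(BJ)/def2-SVP in the gas phase, unless something else is named, and a barrier is counted from the minimum at the reactant end of the path. Between the two ends, the computed path has a -0.6 kcal/mol reaction energy in electronic energy between the minima at the two ends of the path at ωB97M-V/def2-TZVP//B3LYP-D3(BJ)/def2-SVP in the gas phase. For the climb out of the ring we get a 25.8 kcal/mol barrier in electronic energy above the minimum at the reactant end of the path at ωB97M-V/def2-TZVP//B3LYP-D3(BJ)/def2-SVP in the gas phase. Set against that figure, the blind forecast of 15.0 kcal/mol for the barrier in electronic energy above the minimum at the reactant end of the path at ωB97M-V/def2-TZVP//B3LYP-D3(BJ)/def2-SVP in the gas phase was 10.8 kcal/mol too low. ωB97M-V/def2-TZVP puts the barriers of this class too high, and here B3LYP-D3(BJ)/def2-SVP happens to be the better guide: in the gas phase it gives this step an electronic barrier of 15.2 kcal/mol above the minimum at the reactant end of the path.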